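`CC(C)[C@H]1[C@H](C)[C@@:3]2(C)[N:7]=[CH:8][C@@H:2]1[N:6]=[N:4]2`

A: C3 carries a methyl group and C2 carries a hydrogen. The saturated carbon beside C3 bears a methyl group, and the saturated carbon beside C2 bears an isopropyl group. C3 and C2 are the bridgeheads, joined by three bridges: N4 and N6, N7 and C8, and the two saturated carbons.

B: How is the step drawn?

A: It is drawn as `CC(C)[C@H]1[C@H](C)[C@@:3]2(C)[N:7]=[CH:8][C@@H:2]1[N:6]=[N:4]2>>CC(C)[C@H]1[C@H](C)[C:3](C)=[N:7][CH:8]=[CH:2]1.[N:6]#[N:4]`.

A: As drawn, from left to right, this step is a retro-Diels-Alder loss of dinitrogen from the bicyclic adduct of an azine and an alkene.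

B: Which bonds change?

A: C3-N4 and N6-C2 break. N4-N6 ends as the triple bond of dinitrogen. C3-N7 rises to a double bond, C2-C8 rises to a double bond, and C8-N7 drops to a single bond.

B: What could one foresee from the structures alone?

A: The forecaster reasoned that the azo unit would gain great stability as dinitrogen. It expected the two anchoring bonds to be traded for a conjugated ring. The forecaster thought the imine bridge would hold the pi system in place. It reasoned that the leaving fragment would be almost formed at the saddle point. The forecaster expected a facile loss of dinitrogen and a strongly downhill reaction.

B: How high is the barrier?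

A: Barriers are counted from the reactant at its lowest located minimum; unless something else is named they are given in electronic energy, in the gas phase, at ωB97M-V/def2-TZVP//B3LYP-D3(BJ)/def2-SVP. On that count the calculation gives a 10.8 kcal/mol barrier in electronic energy above the reactant at its lowest located minimum at ωB97M-V/def2-TZVP//B3LYP-D3(BJ)/def2-SVP in the gas phase. The blind forecast of 19.0 kcal/mol for the barrier in electronic energy above the reactant at its lowest located minimum at ωB97M-V/def2-TZVP//B3LYP-D3(BJ)/def2-SVP in the gas phase was 8.2 kcal/mol too high.

B: What happens with the zero-point term?

A: That term brings an 8.9 kcal/mol barrier in electronic energy with zero-point energy above the reactant at its lowest located minimum at ωB97M-V/def2-TZVP//B3LYP-D3(BJ)/def2-SVP in the gas phase. The next kind of energy yields a 9.1 kcal/mol barrier in enthalpy above the reactant at its lowest located minimum at ωB97M-V/def2-TZVP//B3LYP-D3(BJ)/def2-SVP in the gas phase.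

B: And free energy?

A: The harmonic treatment has an 8.6 kcal/mol barrier in free energy (harmonic, 1 atm) above the reactant at its lowest located minimum at ωB97M-V/def2-TZVP//B3LYP-D3(BJ)/def2-SVP in the gas phase. The treatment of low modes has an 8.6 kcal/mol barrier in free energy (low modes after Grimme, 1 atm) above the reactant at its lowest located minimum at ωB97M-V/def2-TZVP//B3LYP-D3(BJ)/def2-SVP in the gas phase.

B: What is a standard state?

A: A standard state names the reference concentration or pressure at which each dissolved species is counted in a free energy. The molar state brings an 8.6 kcal/mol barrier in free energy (harmonic, 1 M) above the reactant at its lowest located minimum at ωB97M-V/def2-TZVP//B3LYP-D3(BJ)/def2-SVP in the gas phase. With the low modes treated, it brings an 8.6 kcal/mol barrier in free energy (low modes after Grimme, 1 M) above the reactant at its lowest located minimum at ωB97M-V/def2-TZVP//B3LYP-D3(BJ)/def2-SVP in the gas phase.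

B: And the shift on the geometry level?

A: Going from electronic energy to free energy (harmonic, 1 M) at B3LYP-D3(BJ)/def2-SVP in the gas phase lowers the barrier, counted from the reactant at its lowest located minimum, by 2.2 kcal/mol.

B: Where else can the count start?

A: The calculation also has a 10.1 kcal/mol barrier in electronic energy above the minimum at the reactant end of the path at ωB97M-V/def2-TZVP//B3LYP-D3(BJ)/def2-SVP in the gas phase.

B: Where does the step lead?

A: The step ends with a reaction energy in electronic energy between the minima at the two ends of the path at ωB97M-V/def2-TZVP//B3LYP-D3(BJ)/def2-SVP in the gas phase that comes to -34.8 kcal/mol. The path shows a reaction energy in electronic energy between the minima at the two ends of the path at B3LYP-D3(BJ)/def2-SVP in the gas phase that comes to -32.7 kcal/mol. The calculation finds a reaction energy in electronic energy between the separate, relaxed molecules of the two sides at ωB97M-V/def2-TZVP//B3LYP-D3(BJ)/def2-SVP in the gas phase that comes to -34.4 kcal/mol. The blind forecast of -48.0 kcal/mol for the reaction energy in electronic energy between the separate, relaxed molecules of the two sides at ωB97M-V/def2-TZVP//B3LYP-D3(BJ)/def2-SVP in the gas phase was 13.6 kcal/mol too low.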